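Seeing `C[C:9]1=[N+:7]([O-:6])CCC1.C/[CH:2]=[CH:3]/[N+](=O)[O-]>>C[C@:9]12CCC[N:7]1[O:6][C@@H:3]([N+](=O)[O-])[C@@H:2]2C`, the forecaster reasoned that O6 should be the electron-rich end of the dipole and, mistakenly, that C3 should be the most electrophilic site of the alkene, since it carries the nitro group; in a nitroalkene that site is the far carbon, here C2. As drawn, from left to right, this step is a 1,3-dipolar cycloaddition of a nitrone to an alkene. Partner A is `C[C:9]1=[N+:7]([O-:6])CCC1`, which bears O6, N7 and C9, and partner B is `C/[CH:2]=[CH:3]/[N+](=O)[O-]`, which bears C2 and C3.

Reading the drawing: partner A has a five-membered ring holding N7 and C9, and C9 carries a methyl group. In partner B the nitro group stands on C3 and a methyl group on C2. Two bonds form, C9-C2 and O6-C3. C9-N7 drops to a single bond and C2-C3 drops to a single bond. In the product O6, N7, C9, C2 and C3 make up a new five-membered ring, and C9 has become a quaternary centre bound to N7, C2, its methyl group and a ring methylene.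

Having mistaken C3 for the electrophilic site, the forecaster expected that carbon to drive O6-C3 along, and it judged that this bond should be short at the saddle point. For C9-C2 it reasoned that the new quaternary centre at C9 and the methyl group on C2 should keep the bond long. The forecaster reasoned that a strongly activated alkene and a reactive dipole should keep the barrier down. It expected the quaternary centre and the count from the complex of the partners to add something. It concluded that the saddle point should be early because both forming bonds should still be beyond their final lengths and the alkene only partly pyramidalised.

Now the optimised structure. The saddle point of the step carries a single imaginary frequency of 434i cm-1. Start with the carbon-carbon bond: the calculation has C9-C2 at 2.02 Å at the transition state. The forecast of 2.40 Å for C9-C2 is 0.38 Å longer than the calculated value. Over at the oxygen end, the structure shows O6-C3 at 2.12 Å, and the forecast of 2.00 Å for O6-C3 is 0.12 Å shorter than the calculated value and counts as a hit. For scale, the closed ring has C9-C2 at 1.56 Å at the product end of the path and O6-C3 at 1.38 Å.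

By bond order is meant the Wiberg bond order in the IAO basis, by charge the IAO charge, at B3LYP-D3(BJ)/def2-SVP. How far have the new bonds come at the saddle point? The structure has C9-C2 with a bond order of 0.51 at the transition state and O6-C3 with a bond order of 0.33. C9-C2 has covered 53% of the way to its product bond order, and O6-C3 has covered 31% of the way to its product bond order. The two forming bonds have made 42% of their change in bond order on average, with a synchronicity of 0.74 at the transition state. The blind forecast that the transition state would be early does not hold: the saddle point is central. The path has a single stage.

The bonds of the old framework belong in the same picture: the structure has C9-N7 with a bond order of 1.21 at the transition state, C2-C3 with a bond order of 1.36 and N7-O6 with a bond order of 1.29. Charge also crosses between the molecules. Partner A has given up 0.16 e of charge at the transition state, and partner B has taken up 0.16 e of charge at the transition state. On the orbital side, the gap from the HOMO of partner B to the LUMO of partner A at B3LYP-D3(BJ)/def2-SVP, 7.7 eV, is larger than the gap from the HOMO of partner A to the LUMO of partner B at B3LYP-D3(BJ)/def2-SVP, 3.1 eV.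

What does the climb cost? The level is ωB97M-V/def2-TZVP//B3LYP-D3(BJ)/def2-SVP in the gas phase, the energies are given in electronic energy and a barrier is counted from the complex of the two partners, unless something else is named. Partner A needs 20.7 kcal/mol of electronic energy to distort partner A into its transition-state shape at B3LYP-D3(BJ)/def2-SVP in the gas phase. Partner B needs 17.3 kcal/mol of electronic energy to distort partner B into its transition-state shape at B3LYP-D3(BJ)/def2-SVP in the gas phase. Set against that is an electronic interaction energy of -31.9 kcal/mol between the two distorted partners at the transition state at B3LYP-D3(BJ)/def2-SVP in the gas phase. Over the whole step the calculation has a reaction energy that comes to -22.0 kcal/mol in electronic energy between the minima at the two ends of the path at ωB97M-V/def2-TZVP//B3LYP-D3(BJ)/def2-SVP in the gas phase. Last, the height of the saddle point above the complex. One set of structures, the saddle point and the minima on both sides as optimised at B3LYP-D3(BJ)/def2-SVP, gives a barrier in electronic energy above the complex of the two partners in the gas phase of 17.5 kcal/mol at B3LYP-D3(BJ)/def2-SVP, 18.1 kcal/mol at M06-2X/6-31G(d), 17.7 kcal/mol at PBE0-D3(BJ)/def2-TZVP, 18.0 kcal/mol at ωB97X-D/def2-SVP and 21.0 kcal/mol at ωB97M-V/def2-TZVP. The blind forecast of 12.0 kcal/mol for the barrier in electronic energy above the complex of the two partners at ωB97M-V/def2-TZVP//B3LYP-D3(BJ)/def2-SVP in the gas phase lies 9.0 kcal/mol under the calculated value.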